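We begin at the whiteboard with what the forecaster could see: two structures, the bonds that change, the level and the medium. What it could not see is any number from the calculation. Let us write the step out in full, with its labels, and take our time over it: `CC(C)[C:2]([C:7](C)=[O:10])=[C:8]=[O:9].C[C:3](C(F)(F)F)=[O:1]>>CC(C)[C:2]1=[C:7](C)[O:10][C@@:3](C)(C(F)(F)F)[O:1][C:8]1=[O:9]`

The step drawn here, read from left to right, is a [4+2] cycloaddition of an alpha-oxoketene with a carbonyl compound to a 1,3-dioxin-4-one.

Partner A is `C[C:7](=[O:10])[C:2](=[C:8]=[O:9])C(C)C`, which bears C2, C7, C8, O9 and O10, and partner B is `C[C:3](=[O:1])C(F)(F)F`, which bears O1 and C3.

Let us read the drawing before anything else. In partner A, O10 is double-bonded to C7, C7 is joined to C2, C2 is double-bonded to C8, and C8 is double-bonded to O9. The isopropyl group stands on C2 and a methyl group stands on C7. In partner B, C3 is double-bonded to O1 and carries a methyl group and the trifluoromethyl group. The product as drawn carries a six-membered ring. Two bonds form, O10-C3 and C8-O1. In the drawn product C7-C2 rises to a double bond, while O10-C7, C2-C8 and C3-O1 each drop to a single bond.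

Now we follow the forecaster from those structures alone. The forecaster pictured a four-atom component running from O10 through C7 and C2 to C8, with C3 and O1 as the two-atom component. The forecaster reasoned that O1 would attack C8, the site it judged the most electrophilic in partner A. It reasoned that O10 would close onto C3 in the same motion. The forecaster thought that a nearly planar ring closure would avoid much of the distortion of a classical cycloaddition, and it guessed its barrier from that. The forecaster reasoned that the trifluoromethyl group would deplete electron density at C3 and make it a good acceptor for O10. It also reasoned that the same group would make O1 a poor donor. The forecaster concluded that this would balance the two partial bonds somewhat. The forecaster guessed a length for each forming bond, and it judged C8-O1 to be the shorter of the two. The forecaster expected a central transition state, since one bond would be well advanced while the other was still forming.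

With that on the board, we turn to the calculation, and the opening question is how high the climb is. The level is ωB97M-V/def2-TZVP//B3LYP-D3(BJ)/def2-SVP in the gas phase and the energies are given in electronic energy, unless something else is named; a barrier is counted from the complex of the two partners. Keeping the structures of the saddle point and of the minima on both sides as B3LYP-D3(BJ)/def2-SVP gave them, the barrier in electronic energy above the complex of the two partners in the gas phase is 7.0 kcal/mol at B3LYP-D3(BJ)/def2-SVP, 6.0 kcal/mol at PBE0-D3(BJ)/def2-SVP, 9.7 kcal/mol at ωB97X-D/def2-SVP, 12.6 kcal/mol at ωB97X-D/def2-TZVP and 10.6 kcal/mol at ωB97M-V/def2-TZVP. The blind forecast of 11.0 kcal/mol for the barrier in electronic energy above the complex of the two partners at ωB97M-V/def2-TZVP//B3LYP-D3(BJ)/def2-SVP in the gas phase was 0.4 kcal/mol too high, which counts as a hit.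

How does the path run from there? The path has a single stage. Its far end brings a reaction energy in electronic energy between the minima at the two ends of the path at ωB97M-V/def2-TZVP//B3LYP-D3(BJ)/def2-SVP in the gas phase that comes to -25.7 kcal/mol.

What does reaching the saddle point cost each of the two molecules? The electronic distortion energy of partner A at B3LYP-D3(BJ)/def2-SVP in the gas phase, 15.7 kcal/mol, is larger than that of partner B, 5.7 kcal/mol. Between the two stands an electronic interaction energy of -20.9 kcal/mol between the two distorted partners at the transition state at B3LYP-D3(BJ)/def2-SVP in the gas phase. We can also ask which pairing of frontier orbitals has the narrower spacing. The gap from the HOMO of partner A to the LUMO of partner B at B3LYP-D3(BJ)/def2-SVP, 5.0 eV, is smaller than the gap from the HOMO of partner B to the LUMO of partner A at B3LYP-D3(BJ)/def2-SVP, 6.5 eV.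

Now we draw the saddle point itself and start with the two forming bonds. The optimised structure has O10-C3 measuring 2.03 Å at the transition state. The forecast of 2.10 Å for O10-C3 was 0.07 Å too long, which counts as a hit. For the other forming bond we read C8-O1 measuring 2.08 Å. The forecast of 1.70 Å for C8-O1 was 0.38 Å too short. For comparison we write beside them the finished ring, which carries O10-C3 measuring 1.41 Å at the product end of the path and C8-O1 measuring 1.39 Å.

Lengths alone leave open how far each bond has come, so we add a second measure. By bond order is meant the Wiberg bond order in the IAO basis, by charge the IAO charge, at B3LYP-D3(BJ)/def2-SVP. The two forming bonds show O10-C3 with a bond order of 0.24 at the transition state and C8-O1 with a bond order of 0.21. The chain of partner A carries C7-C2 with a bond order of 1.24, O10-C7 with a bond order of 1.55 and C2-C8 with a bond order of 1.40. The two carbon-oxygen bonds at the other corners of the drawing come in with C3-O1 with a bond order of 1.62 and C8-O9 with a bond order of 2.07.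

Next we put those orders on a common scale. O10-C3 stands at 25% of its change in bond order, and C8-O1 stands at 21% of its change in bond order. O10-C3 and C8-O1 are about equally far along at the transition state. On average the two forming bonds stand at 23% of their change in bond order at the transition state.

Where on the path does that leave the saddle point? The blind forecast that the transition state would be central does not hold: the transition state is early.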